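Which bonds have to be made in `C=C/[CH:3]=[N+:4](/C)[O-:1].C[C:9](C(F)(F)F)=[O:6]>>C=C[C@@H:3]1[N:4](C)[O:1][C@@:9](C)(C(F)(F)F)[O:6]1`? Two: C3-O6 and O1-C9 form. And what has to be broken? As drawn, no bond is lost outright: C3-N4 drops to a single bond, and O6-C9 drops to a single bond. C3 carries the ethenyl group, N4 a methyl group, and C9 a methyl group and the trifluoromethyl group. In the product, C3, N4, O1, C9 and O6 make up a ring of five atoms. The step drawn here, read from left to right, is a 1,3-dipolar cycloaddition of a nitrone to a carbonyl group.

Does any of this give a height for the barrier? A height needs a located saddle point and a named level. The saddle point and the minima on both sides were optimised at B3LYP-D3(BJ)/def2-SVP. At that saddle point the reacting atoms form a ring of five atoms, and the shape is exo. Energies are given in electronic energy at B3LYP-D3(BJ)/def2-SVP in the gas phase, unless something else is named, and a barrier is counted from the separated molecules.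

How high is the saddle point, and what does the step release? The calculation gives a barrier in electronic energy above the separated molecules at B3LYP-D3(BJ)/def2-SVP in the gas phase that comes to 3.0 kcal/mol. Beside it stands a reaction energy of -14.2 kcal/mol in electronic energy between the separate, relaxed molecules of the two sides at B3LYP-D3(BJ)/def2-SVP in the gas phase.

Those two numbers belong to one level. How far does each differ at another? Every further level here is a single point on those geometries.

Start with the basis set: what does B3LYP-D3(BJ)/def2-TZVP give? Computed on those geometries, the step has a barrier in electronic energy above the separated molecules at B3LYP-D3(BJ)/def2-TZVP//B3LYP-D3(BJ)/def2-SVP in the gas phase that comes to 9.5 kcal/mol. For the two sides it has a reaction energy of -6.7 kcal/mol in electronic energy between the separate, relaxed molecules of the two sides at B3LYP-D3(BJ)/def2-TZVP//B3LYP-D3(BJ)/def2-SVP in the gas phase. Going from B3LYP-D3(BJ)/def2-SVP to B3LYP-D3(BJ)/def2-TZVP//B3LYP-D3(BJ)/def2-SVP, in electronic energy in the gas phase, raises the barrier, counted from the separated molecules, by 6.5 kcal/mol.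

Now keep the basis set and change the functional: what does ωB97X-D/def2-TZVP give? Its computed value is a barrier in electronic energy above the separated molecules at ωB97X-D/def2-TZVP//B3LYP-D3(BJ)/def2-SVP in the gas phase that comes to 8.9 kcal/mol. The two sides stand apart by a reaction energy of -14.2 kcal/mol in electronic energy between the separate, relaxed molecules of the two sides at ωB97X-D/def2-TZVP//B3LYP-D3(BJ)/def2-SVP in the gas phase. Going from B3LYP-D3(BJ)/def2-SVP to ωB97X-D/def2-TZVP//B3LYP-D3(BJ)/def2-SVP, in electronic energy in the gas phase, raises the barrier, counted from the separated molecules, by 5.9 kcal/mol.

One level remains, PBE0-D3(BJ)/def2-SVP. What does it assign to the two sides? On the same geometries the step has a reaction energy of -20.3 kcal/mol in electronic energy between the separate, relaxed molecules of the two sides at PBE0-D3(BJ)/def2-SVP//B3LYP-D3(BJ)/def2-SVP in the gas phase. Going from B3LYP-D3(BJ)/def2-SVP to PBE0-D3(BJ)/def2-SVP//B3LYP-D3(BJ)/def2-SVP, in electronic energy in the gas phase, lowers the barrier, counted from the separated molecules, by 1.9 kcal/mol.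

One thing is still to be asked of this level: what does the saddle point cost from each of two possible zeros, the separated molecules and the complex of the two partners? The calculation has a barrier in electronic energy above the separated molecules at PBE0-D3(BJ)/def2-SVP//B3LYP-D3(BJ)/def2-SVP in the gas phase that comes to 1.1 kcal/mol and a barrier in electronic energy above the complex of the two partners at PBE0-D3(BJ)/def2-SVP//B3LYP-D3(BJ)/def2-SVP in the gas phase that comes to 13.1 kcal/mol. The depth of the complex is no sharp number here: in a double-zeta basis close partners borrow each other's basis functions, and that lowers both the complex and the transition state by a few kcal/mol against the separated molecules.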